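`Fc1cccc(/[CH:1]=[S+:7]/[O-:6])c1.FC(F)(F)[C:8]#[CH:4]>>Fc1cccc([C@@H:1]2[S:7][O:6][C:8](C(F)(F)F)=[CH:4]2)c1`

`CC(C)/[CH:1]=[S+:7]/[O-:6].FC(F)(F)[C:8]#[CH:4]>>CC(C)[C@H:1]1[S:7][O:6][C:8](C(F)(F)F)=[CH:4]1`

The two reactions drawn here belong to one class: read from left to right, each is a 1,3-dipolar cycloaddition of a sulfine (a thiocarbonyl oxide) to an alkyne.

Both reactions use the same alkyne and the same kind of sulfine. The alkyne is a terminal one: C4 carries a hydrogen, C8 carries the trifluoromethyl group, and a triple bond C4-C8 joins them. The sulfine has a carbon-sulfur double bond, C1-S7, and O6 sits on S7; as drawn, S7 bears a positive charge and O6 a negative one. C1 carries one hydrogen and one further group.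

In the 3-fluorophenyl member and the isopropyl member alike, two bonds form: C1-C4 joins the sulfine carbon to the alkyne carbon that bears hydrogen, and O6-C8 joins the oxygen to the alkyne carbon that bears the trifluoromethyl group. No bond breaks outright in the drawing. C1-S7 drops to a single bond, and C4-C8 goes from triple to double.

The one change is the further group on C1, an atom that gains a bond. In the 3-fluorophenyl member it is a benzene ring bonded to C1, with fluorine at the meta position. In the isopropyl member it is a branched three-carbon group bonded to C1 through its middle carbon.

Each product is an uncharged five-membered ring of C1, S7, O6, C8 and C4, with sulfur and oxygen bonded to each other. C4-C8 is the double bond of the ring, the trifluoromethyl group stays on C8, and C1 is a stereocentre carrying the changed group.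

Electronic energy and the gas phase hold for every barrier here; the zero of both barriers is the separated molecules; at 1.0 kcal/mol or less a gap counts as too close to call; no structure is optimised anew for either level: the geometries are those of B3LYP-D3(BJ)/def2-SVP. The barriers at B3LYP-D3(BJ)/def2-SVP are 8.4 kcal/mol for the 3-fluorophenyl member and 9.2 kcal/mol for the isopropyl member; the gap, 0.8 kcal/mol, is too close to call. The 3-fluorophenyl member comes to a barrier of 15.9 kcal/mol at B3LYP-D3(BJ)/def2-TZVP, the isopropyl member to one of 17.3 kcal/mol, a gap of 1.4 kcal/mol with the 3-fluorophenyl member as the lower. The change from B3LYP-D3(BJ)/def2-SVP to B3LYP-D3(BJ)/def2-TZVP moves the 3-fluorophenyl member's barrier by +7.5 kcal/mol and the isopropyl member's by +8.1 kcal/mol; the gap between the two, counted as the isopropyl member's barrier less the 3-fluorophenyl member's, changes from +0.8 kcal/mol to +1.4 kcal/mol, by 0.6 kcal/mol. Taking the counted pairs of the class together, 562 pairs of 457 reactions, a gap moves by 0.6 kcal/mol in the median where a barrier moves by 8.1 kcal/mol (sizes alone), and by 1.0 kcal/mol or less in eight pairs of ten; 276 of the pairs have a gap that is called at B3LYP-D3(BJ)/def2-SVP: at B3LYP-D3(BJ)/def2-TZVP the order is kept in 217 of these, turned round in none and too close to call in 59; this pair is among those counted. When a further pair of the class is taken up, the gap at B3LYP-D3(BJ)/def2-SVP carries over to B3LYP-D3(BJ)/def2-TZVP as it is, within 1.0 kcal/mol in eight cases of ten; a single barrier is another matter: its median move, 8.1 kcal/mol, is at least twice the gap's, 0.6 kcal/mol; these numbers leave aside how near either level comes to the truth. For this pair the gap's move is 0.6 kcal/mol: within the 1.0 kcal/mol of eight in ten; too close to call at B3LYP-D3(BJ)/def2-SVP, the pair's order is called at B3LYP-D3(BJ)/def2-TZVP: the 3-fluorophenyl member has the lower barrier.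

How often such an estimate holds was counted on some computed cases of the class; for further cases it may hold less often.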